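Both reactions start from one ketone, `COC(=O)[C:3](=[O:2])C(F)(F)F`, and both do one thing to it: a partner with a carbon-nitrogen-oxygen chain adds across the carbonyl group O2-C3. The trifluoromethyl group and the ester group stay on C3 throughout. Here is the reaction with the plain partner: `[CH:9]#[N+:8][O-:7].COC(=O)[C:3](C(F)(F)F)=[O:2]>>COC(=O)[C@:3]1(C(F)(F)F)[O:7][N:8]=[CH:9][O:2]1`. Two bonds form, C9-O2 and O7-C3, and they close a ring of five atoms: C3, O7, N8, C9 and O2. The O2-C3 double bond drops to a single bond, and the N8-C9 triple bond drops to a double bond.

The one change sits in the partner, on C9. The hydrogen member uses `[CH:9]#[N+:8][O-:7]`, and the bromo member uses `[O-:7][N+:8]#[C:9]Br`. C9 is itself an atom that gains a bond, which puts the new group directly on a reacting atom. As someone who makes molecules, I want some plain answers from that one swap. What happens to the barrier? What does the bond at C9 look like at the transition state? What about the other new bond? Where does the step end?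

Unless something else is named, an energy here is an electronic energy at ωB97M-V/def2-TZVP on geometries from B3LYP-D3(BJ)/def2-SVP in the gas phase, and a barrier is counted from the separated molecules. Now the swap itself. Going from the hydrogen member to the bromo member lowers the barrier in electronic energy above the separated molecules at ωB97M-V/def2-TZVP//B3LYP-D3(BJ)/def2-SVP in the gas phase by 4.2 kcal/mol, from 8.9 kcal/mol to 4.7 kcal/mol.

Next come the transition states, bond by bond, starting at the carbon that carries the change. For C9-O2 the calculation has C9-O2 measuring 1.95 Å at the transition state of the hydrogen member, and beside it C9-O2 measuring 1.98 Å at the transition state of the bromo member. The other new bond joins O7 to C3, and O7 stands two bonds from C9 in the partner. O7-C3 at the transition state of the hydrogen member, 2.12 Å, is longer than that bond at the transition state of the bromo member, 2.08 Å.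

Distances are one measure of progress, and bond order is another. Bond orders are Wiberg bond orders in the IAO basis, at B3LYP-D3(BJ)/def2-SVP. How do the two new bonds compare within the hydrogen member? C9-O2 and O7-C3 are about equally far along at the transition state of the hydrogen member. Set next to each other, the two members are about the same in the share of its change in bond order that C9-O2 has made and the share of its change in bond order that O7-C3 has made, all at the transition state. And where on the path do these saddle points sit? The transition state is early in both members.

The step ends at the closed ring, `COC(=O)[C@@]1(C(F)(F)F)OC=NO1` for the hydrogen member and `COC(=O)[C@]1(C(F)(F)F)ON=C(Br)O1` for the bromo member. For that end of the path, the reaction energy in electronic energy between the separate, relaxed molecules of the two sides at ωB97M-V/def2-TZVP//B3LYP-D3(BJ)/def2-SVP in the gas phase for the bromo member, -46.8 kcal/mol, is lower than that for the hydrogen member, -42.1 kcal/mol.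

For a closing look at how far the effect hangs on the method, the barrier in electronic energy above the separated molecules at B3LYP-D3(BJ)/def2-SVP in the gas phase for the bromo member, 2.5 kcal/mol, is lower than that for the hydrogen member, 6.3 kcal/mol.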